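Notes to self on one step, worked from the structures only.

Start from `COC(OC)[C@@:9]1(C)[CH2:2][N:3](C)[C:4]1=O`. Going round the four-membered ring, the atoms are C9, C2, N3, C4, and back to C9. C9 needs listing with care: it is bonded to C2, to C4, to a methyl group and to a dimethoxymethyl group, and it is drawn as a stereocentre. C2 is a plain methylene. N3 carries a methyl group and is bonded to C2 and to C4. C4 is the carbonyl carbon, bonded to N3 and to C9.

The whole step as drawn: `COC(OC)[C@@:9]1(C)[CH2:2][N:3](C)[C:4]1=O>>COC(OC)[C:9](C)=[CH2:2].C[N:3]=[C:4]=O`.

The step drawn here, read from left to right, is a [2+2] cycloreversion of a beta-lactam to an alkene and an isocyanate.

Reading the two sides against each other, C9-C4 and C2-N3 break. These two ring bonds share no atom: they are opposite sides of the ring. The other two sides stay joined. C9-C2 rises to a double bond in the alkene `[CH2:2]=[C:9](C)C(OC)OC`, where C2 is the methylene end and C9 keeps its methyl and dimethoxymethyl groups. N3-C4 rises to a double bond in the isocyanate `C[N:3]=[C:4]=O`, where N3 keeps its methyl group and C4 keeps its oxygen.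

Now the path, from the reactant end. For all the numbers here, energies are given in electronic energy at B3LYP-D3(BJ)/def2-SVP in the gas phase and a barrier is counted from the minimum at the reactant end of the path, unless something else is named. Also, the bond orders are of Wiberg's kind, in the IAO basis and the charges are IAO charges.

Look at C9-C4 and C2-N3 in the ring. 1% of the way along the stretch of the path in which the bonds change, the electronic energy at B3LYP-D3(BJ)/def2-SVP in the gas phase lies 22.0 kcal/mol above the minimum at the reactant end of the path; C9-C4 measures 1.54 Å (bond order 0.88), C2-N3 measures 1.69 Å (0.88).

Do these two bonds change together or one after the other? Along the path C2-N3 changes before C9-C4. Marking each bond on its own: C2-N3 is half changed at 47% of the stretch of the path in which the bonds change, and C9-C4 is half changed at 63% of that stretch. The path has a single stage.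

Where does the transition state lie? The transition state comes at 64% of the stretch of the path in which the bonds change.

How far have the breaking bonds gone there? The two breaking bonds have made 65% of their change in bond order at the transition state, on average: by that measure (under 40% early, over 60% late) it is late; where it lies on the way, in per cent of the stretch, is another measure.

Which of the two has come further at that point? At the transition state, C9-C4 is less advanced than C2-N3.

Now the lengths and orders of C9-C4 and C2-N3 at the saddle point itself. 64% of the way along the stretch of the path in which the bonds change, the electronic energy at B3LYP-D3(BJ)/def2-SVP in the gas phase lies 56.8 kcal/mol above the minimum at the reactant end of the path; C9-C4 measures 1.90 Å (bond order 0.43), C2-N3 measures 2.26 Å (0.21).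

At 64% of that stretch the path is not yet at its end: the energy there lies 45.9 kcal/mol above the minimum at the product end of the path. The step has a 10.9 kcal/mol reaction energy in electronic energy between the minima at the two ends of the path at B3LYP-D3(BJ)/def2-SVP in the gas phase.

How high is the climb out of the ring? The path has a barrier that comes to 56.8 kcal/mol in electronic energy above the minimum at the reactant end of the path at B3LYP-D3(BJ)/def2-SVP in the gas phase. Beside it stands a barrier that comes to 59.1 kcal/mol in electronic energy above the minimum at the reactant end of the path at ωB97M-V/def2-TZVP//B3LYP-D3(BJ)/def2-SVP in the gas phase.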